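`C[O:3][C:9][O:8]C.COC[C:7](C(=O)OC)=[CH2:4]`

Two methoxy groups sit on the reacting carbon C9 of dimethoxycarbene, through O3 and O8, while a methyl ester group and a methoxymethyl group sit on the reacting carbon C7 of the alkene in `C[O:3][C:9][O:8]C.COC[C:7](C(=O)OC)=[CH2:4]>>COC[C@@:7]1(C(=O)OC)[C@:9]([O:3]C)([O:8]C)[CH2:4]1`.

The step drawn here, read from left to right, is an addition of a singlet carbene to an alkene (cyclopropanation).

On the left stand two molecules. In the carbene `C[O:3][C:9][O:8]C`, C9 is bonded to O3 and O8 and to no other atom, and each of these oxygens carries a methyl group. The alkene `[CH2:4]=[C:7](COC)C(=O)OC` has the double bond C4-C7, with C4 as a methylene end bearing two hydrogens. C7 bears no hydrogen; its two further neighbours are the carbonyl carbon of the ester group and the carbon of the methoxymethyl group. On the right stands one molecule, the cyclopropane `COC[C@]1(C(=O)OC)CC1(OC)OC`, whose three-membered ring consists of C4, C7 and C9. Two bonds form, the new bonds C9-C4 and C9-C7, both at the carbene carbon. The C4-C7 double bond drops to a single bond, and the drawing shows no bond that breaks. In the product C9 has four neighbours, none of them hydrogen, C7 has four carbon neighbours, and no carbon-carbon double bond remains.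

Electronic energies in the gas phase are used throughout; each reaction energy is taken between the separate, relaxed molecules of the two sides; both levels are run on one set of geometries, from B3LYP-D3(BJ)/def2-SVP.

From B3LYP-D3(BJ)/def2-SVP to B3LYP-D3(BJ)/def2-TZVP this step's reaction energy goes from -41.3 kcal/mol to -32.4 kcal/mol, a shift of +8.9 kcal/mol.

In this class, with 134 steps counted, the same change of level shifts the reaction energy by +9.4 kcal/mol in the median, by +8.7 kcal/mol to +10.1 kcal/mol in eight of ten; this step, one of those counted, lies inside that span.

For a further step of this class, add 9.4 kcal/mol to its reaction energy at B3LYP-D3(BJ)/def2-SVP to estimate the one at B3LYP-D3(BJ)/def2-TZVP; 0.7 kcal/mol is the margin, as far as that span reaches from the median; what the margin covers is the shift's spread among the counted steps, not the error of either level.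

Worked on this step, -41.3 kcal/mol plus 9.4 kcal/mol makes -31.9 kcal/mol; the value computed at B3LYP-D3(BJ)/def2-TZVP is -32.4 kcal/mol, a gap of 0.5 kcal/mol, inside the margin.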